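Which bonds have to be made and which broken, by their atom labels, in `[OH+]=C([CH:9]=[CH2:4])/[CH:8]=[CH:5]/C(F)F>>OC1=[CH:8][C@@H:5](C(F)F)[CH2:4][CH+:9]1`? As drawn, from left to right, this step is a Nazarov cyclisation. One bond forms, C4-C5, and no bond breaks outright. C4-C9 drops to a single bond, and C8-C5 drops to a single bond.

Which atoms carry these bonds? Look at the reactant. At its centre stands a carbon with no label, and it is joined to three atoms: an oxygen, C9 and C8. That oxygen bears one hydrogen and the positive charge, and it is drawn with a double bond to the central carbon. Both arms are joined to the central carbon by single bonds as drawn. On one side stands a vinyl arm: C9 is a CH, doubly bonded to C4, and C4 is a methylene end with two hydrogens. On the other side, C8 is a CH, doubly bonded to C5, and C5 holds one hydrogen and the difluoromethyl group, whose carbon bears two fluorines and one hydrogen.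

How many atoms lie between C4 and C5 along the chain? Three: C9, the central carbon and C8. What sits at these two ends? Hydrogen alone at C4, and at C5 a hydrogen and the difluoromethyl group, the one substituent on the chain.

What is new in the product? A ring of five carbons, closed by C4-C5. C4 is a ring methylene, and C5 is a stereocentre as drawn. C8 is a CH doubly bonded to the ring carbon that bears a hydroxyl group, and C9 is a CH that carries the positive charge.

B3LYP-D3(BJ)/def2-SVP, gas phase, for energies, geometries and harmonic frequencies alike; in this class one molecule passes through the saddle point, and both barriers count from the reactant at its lowest located minimum. Vibrations keep half a quantum each even at absolute zero: the zero-point energy; its change on the way to the saddle point goes into the barrier. A correction of -0.9 kcal/mol leads from 20.4 kcal/mol in electronic energy to 19.5 kcal/mol with zero-point energy. Over 133 counted reactions of the class: a median of -0.8 kcal/mol, -1.0 kcal/mol to -0.5 kcal/mol for four in five. For a further reaction of the class: its electronic barrier less 0.8 kcal/mol, margin 0.3 kcal/mol: enough in at least four of five counted reactions. Here: 20.4 kcal/mol less 0.8 kcal/mol leaves 19.6 kcal/mol, against 19.5 kcal/mol computed: 0.1 kcal/mol apart, inside the margin.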